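The structures in `Cl[c:9]1o[cH:6][cH:8][cH:5]1.CO/[CH:4]=[CH:3]/C=O>>CO[C@@H:4]1[C@@:9]2(Cl)O[C@H:6]([CH:8]=[CH:5]2)[C@H:3]1C=O` place a chlorine on C9, next to the ring oxygen, and a hydrogen on C6, the other ring carbon beside that oxygen; the open-chain partner has a methoxy group on C4 and a formyl group on C3. As drawn, from left to right, this step is a Diels-Alder reaction. Two bonds form, C9-C4 and C6-C3. C5-C8 rises to a double bond, while C9-C5, C8-C6 and C4-C3 each drop to a single bond. On this exo path the reacting atoms form a ring of six at the transition state, and the carbonyl group on C3 is s-cis.

The forecaster reasoned that the furan would be a weak diene because it would give up its ring stabilization. It reasoned that the chlorine on C9 would make that diene still less nucleophilic. The forecaster expected the formyl group on C3 to make the alkene an electron acceptor, but it also expected the methoxy group on C4 to push electron density into the double bond. The forecaster judged that the pairing of C9 with C4 would not be the one favoured by the polarization of the partners. All of this should put the barrier above that of a plain furan and enal pair. The reaction energy should gain from two pi bonds becoming two sigma bonds. The lost ring stabilization and the oxygen-bridged skeleton should take back much of that gain, and the forecaster concluded that the step would still release energy.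

For the energies that follow, unless something else is named, an energy here is an electronic energy at ωB97M-V/def2-TZVP on geometries from B3LYP-D3(BJ)/def2-SVP in the gas phase and a barrier is counted from the separated molecules. The calculation places the saddle point at a barrier of 25.8 kcal/mol above the separated molecules, in electronic energy at ωB97M-V/def2-TZVP//B3LYP-D3(BJ)/def2-SVP in the gas phase. The blind forecast of 26.0 kcal/mol for the barrier in electronic energy above the separated molecules at ωB97M-V/def2-TZVP//B3LYP-D3(BJ)/def2-SVP in the gas phase lies 0.2 kcal/mol over the calculated value and counts as a hit.

The next kind of energy on the way brings a barrier of 26.3 kcal/mol above the separated molecules, in electronic energy with zero-point energy at ωB97M-V/def2-TZVP//B3LYP-D3(BJ)/def2-SVP in the gas phase. Thermal corrections then give a barrier of 25.7 kcal/mol above the separated molecules, in enthalpy at ωB97M-V/def2-TZVP//B3LYP-D3(BJ)/def2-SVP in the gas phase. The step to free energy yields a barrier of 39.6 kcal/mol above the separated molecules, in free energy (harmonic, 1 atm) at ωB97M-V/def2-TZVP//B3LYP-D3(BJ)/def2-SVP in the gas phase. A separate treatment of the low modes gives a barrier of 40.0 kcal/mol above the separated molecules, in free energy (low modes after Grimme, 1 atm) at ωB97M-V/def2-TZVP//B3LYP-D3(BJ)/def2-SVP in the gas phase. The standard state of a free energy for dissolved species is a concentration of unit molarity for every species. On that footing the harmonic treatment comes to a barrier of 37.7 kcal/mol above the separated molecules, in free energy (harmonic, 1 M) at ωB97M-V/def2-TZVP//B3LYP-D3(BJ)/def2-SVP in the gas phase. The low-mode treatment on the same footing comes to a barrier of 38.1 kcal/mol above the separated molecules, in free energy (low modes after Grimme, 1 M) at ωB97M-V/def2-TZVP//B3LYP-D3(BJ)/def2-SVP in the gas phase.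

The count can also start from the complex that the two partners form. From there the saddle point stands at a barrier of 27.3 kcal/mol above the complex of the two partners, in electronic energy at ωB97M-V/def2-TZVP//B3LYP-D3(BJ)/def2-SVP in the gas phase. The free-energy count from this zero is a barrier of 31.2 kcal/mol above the complex of the two partners, in free energy (harmonic, 1 atm) at ωB97M-V/def2-TZVP//B3LYP-D3(BJ)/def2-SVP in the gas phase. With the low modes treated apart, the same zero gives a barrier of 29.5 kcal/mol above the complex of the two partners, in free energy (low modes after Grimme, 1 atm) at ωB97M-V/def2-TZVP//B3LYP-D3(BJ)/def2-SVP in the gas phase.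

The path ends with a reaction energy of -5.9 kcal/mol between the minima at the two ends of the path, in electronic energy at ωB97M-V/def2-TZVP//B3LYP-D3(BJ)/def2-SVP in the gas phase. The geometry method assigns a reaction energy of 2.3 kcal/mol between the minima at the two ends of the path, in electronic energy at B3LYP-D3(BJ)/def2-SVP in the gas phase. The whole step has a reaction energy of -7.6 kcal/mol between the separate, relaxed molecules of the two sides, in electronic energy at ωB97M-V/def2-TZVP//B3LYP-D3(BJ)/def2-SVP in the gas phase. The blind forecast of -13.0 kcal/mol for the reaction energy in electronic energy between the separate, relaxed molecules of the two sides at ωB97M-V/def2-TZVP//B3LYP-D3(BJ)/def2-SVP in the gas phase lies 5.4 kcal/mol under the calculated value.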